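`O=Cc1cc[c:7]([O:4]/[CH:2]=[N:9]/c2ccccc2)cc1`

C7-N9 has to be made and C7-O4 has to be broken to get across `O=Cc1cc[c:7]([O:4]/[CH:2]=[N:9]/c2ccccc2)cc1>>O=Cc1cc[c:7]([N:9](c2ccccc2)[CH:2]=[O:4])cc1`. The step drawn here, read from left to right, is a Chapman rearrangement.

Left side: an aryl formimidate, one molecule. O4 bridges the ring carbon C7 and the carbon C2, and C2 is double-bonded to N9. The ring holding C7 is a benzene ring with an aldehyde group para to C7. N9 carries an unsubstituted phenyl ring, and C2 carries one hydrogen. Read along the left side, the reacting atoms make a chain, C7, O4, C2, N9, and the new bond joins the two ends of that chain.

Right side: one molecule again, an isomer of the left one, a formamide with both benzene rings on its nitrogen N9. C7-N9 is the new bond, and C7-O4 is lost, which leaves O4 on C2 alone. O4-C2 rises to a double bond, and C2-N9 drops to a single bond. N9 has two bonded atoms on the left and three on the right; O4 has two on the left and one on the right. Neither side carries a formal charge.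

A single level serves throughout, B3LYP-D3(BJ)/def2-SVP in the gas phase, for geometries and harmonic frequencies too; both reaction energies are differences between the reactant and the product, each at its lowest located minimum, product side less reactant side; the class is one in which one molecule becomes another; 298.15 K, every species an ideal gas at 1 atm. In electronic energy the reaction energy is -17.9 kcal/mol, in free energy -17.0 kcal/mol: this step's correction comes to +0.9 kcal/mol. +0.5 kcal/mol is the entropy term by itself: with the count of molecules unchanged, translation carries over and rotation nearly so; the rest of the correction, +0.4 kcal/mol, is zero-point energy and thermal enthalpy. Class aside, over 14,077 computed steps in which one molecule becomes another, none larger than 26 non-hydrogen atoms, the correction has a median of 0.0 kcal/mol, and four in five lie between -1.7 kcal/mol and +2.8 kcal/mol; without a class to go by, the estimate is the electronic reaction energy itself, give or take 2.8 kcal/mol. The 151 steps counted for this class have their median correction at +1.0 kcal/mol, and four in five of the corrections lie between +0.4 kcal/mol and +1.9 kcal/mol; this step's own correction lies inside that range. The finer rule puts the reaction energy in free energy of a further step of the class at its electronic reaction energy plus 1.0 kcal/mol, margin 0.9 kcal/mol, that range's farthest reach from its median; the two margins come from how far the corrections scatter; the error of the level itself is in neither. On this step the coarser rule adds nothing: -17.9 kcal/mol against -17.0 kcal/mol computed, 0.9 kcal/mol apart, inside the coarser rule's margin of 2.8 kcal/mol. The class's rule, worked likewise: -17.9 kcal/mol plus 1.0 kcal/mol gives -16.9 kcal/mol, 0.1 kcal/mol from the computed -17.0 kcal/mol, inside the class's margin of 0.9 kcal/mol; of the two the class's rule lands nearer.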